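In `[CH:8]#[CH:5].c1ccc2c(c1)O[BH:3]O2>>c1ccc2c(c1)O[B:3]([CH:8]=[CH2:5])O2`, two bonds have to be made, C8-B3 and C5-H3, and one has to be broken, B3-H3. As drawn, from left to right, this step is a hydroboration of an alkyne by a free monomeric borane, boron and hydrogen adding to one side over four centres.

What does each molecule bring to the reacting atoms? The alkyne `[CH:8]#[CH:5]` has two carbons, C8 and C5, joined by a triple bond, and each of them bears one hydrogen. The borane `[BH:3]1Oc2ccccc2O1` holds B3 in a five-membered ring. In that ring B3 is bonded to two oxygens, and these oxygens stand on neighbouring carbons of a benzene ring. The third bond at B3 goes to H3, the hydrogen that changes its partner in this step.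

What is new in the product `[CH2:5]=[CH:8][B:3]1Oc2ccccc2O1`? B3 now bears C8 beside its two ring oxygens. C8 bears B3 and one hydrogen, and C5 bears the former H3 and one hydrogen. The triple bond C8-C5 has become a double bond, and the five-membered ring now carries a vinyl group on boron.

The geometries come from B3LYP-D3(BJ)/def2-SVP; the barriers, electronic energies in the gas phase, count from the separated molecules. At M06-2X/def2-TZVP this step's barrier is 33.4 kcal/mol, at ωB97M-V/def2-TZVP 33.1 kcal/mol: a move by -0.3 kcal/mol. Of its class 67 steps are computed alike: for them that move has a median of -0.5 kcal/mol, and eight of ten lie between -1.3 kcal/mol and -0.2 kcal/mol: this step lies inside that span. A small median move, -0.5 kcal/mol: the allowance is what to mind; for a next step computed alike expect the barrier at ωB97M-V/def2-TZVP within 0.8 kcal/mol of its barrier at M06-2X/def2-TZVP plus the class's median: eight of ten or more of the counted steps lay inside. This step's own barriers, 33.4 kcal/mol at M06-2X/def2-TZVP and 33.1 kcal/mol at ωB97M-V/def2-TZVP, differ by 0.3 kcal/mol; the sum with the median, 32.9 kcal/mol, is 0.2 kcal/mol off, within the allowance. This step belongs to the 67 steps counted.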